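`COC(=O)[c:6]1o[cH:8][cH:4][cH:9]1.FC[CH:2]=[O:1]`

The ester group stands on C6 of the furan, next to the ring oxygen, while C8, the other carbon beside that oxygen, carries hydrogen. The aldehyde brings a fluoromethyl group on C2, its carbonyl carbon, and O1 is its carbonyl oxygen. The step as drawn is `COC(=O)[c:6]1o[cH:8][cH:4][cH:9]1.FC[CH:2]=[O:1]>>COC(=O)[C@@:6]12O[C@@H:8]([CH:4]=[CH:9]1)[C@@H:2](CF)[O:1]2`. The step drawn here, read from left to right, is a hetero-Diels-Alder reaction of a diene with a heterodienophile. Two bonds form, C8-C2 and C6-O1. C4-C9 rises to a double bond, while C8-C4, C9-C6 and C2-O1 each drop to a single bond. The reacting atoms form a ring of six atoms at the transition state, on the endo path.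

From these structures the forecaster reasoned that the step would be hard. The forecaster argued that the furan would have to give up the stabilisation of its ring. It reasoned that a carbonyl group would be a poor dienophile because its strong carbon-oxygen pi bond would be sacrificed. The forecaster expected the ester group on C6 to lower the electron density of the diene where the oxygen would attack. The forecaster thought the fluoromethyl group would make C2 somewhat more electrophilic. The forecaster concluded that the product would lie below the separated molecules in electronic energy, at the cost of the ring stabilisation and the carbonyl pi bond.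

For the numbers that follow, unless something else is named, an energy here is an electronic energy at ωB97M-V/def2-TZVP on geometries from B3LYP-D3(BJ)/def2-SVP in the gas phase and a barrier is counted from the separated molecules. The climb to the saddle point comes out as a barrier of 23.5 kcal/mol in electronic energy above the separated molecules at ωB97M-V/def2-TZVP//B3LYP-D3(BJ)/def2-SVP in the gas phase. The blind forecast of 27.0 kcal/mol for the barrier in electronic energy above the separated molecules at ωB97M-V/def2-TZVP//B3LYP-D3(BJ)/def2-SVP in the gas phase was 3.5 kcal/mol too high.

Zero-point energy is the vibrational energy that a molecule retains even at absolute zero. With it included, the saddle point carries a barrier of 25.6 kcal/mol in electronic energy with zero-point energy above the separated molecules at ωB97M-V/def2-TZVP//B3LYP-D3(BJ)/def2-SVP in the gas phase. Enthalpy takes the account to a barrier of 24.6 kcal/mol in enthalpy above the separated molecules at ωB97M-V/def2-TZVP//B3LYP-D3(BJ)/def2-SVP in the gas phase. Seen at the level of the geometries, at B3LYP-D3(BJ)/def2-SVP in the gas phase, electronic energy with zero-point energy in place of electronic energy raises the barrier, counted from the separated molecules, by 2.1 kcal/mol, and at B3LYP-D3(BJ)/def2-SVP in the gas phase, enthalpy in place of electronic energy raises the barrier, counted from the separated molecules, by 1.1 kcal/mol. Free energy comes next, and the same saddle point carries a barrier of 39.1 kcal/mol in free energy (harmonic, 1 atm) above the separated molecules at ωB97M-V/def2-TZVP//B3LYP-D3(BJ)/def2-SVP in the gas phase. The treatment of the low modes is a further choice, and it gives a barrier of 39.5 kcal/mol in free energy (low modes after Grimme, 1 atm) above the separated molecules at ωB97M-V/def2-TZVP//B3LYP-D3(BJ)/def2-SVP in the gas phase. The standard state remains, with a barrier of 37.2 kcal/mol in free energy (harmonic, 1 M) above the separated molecules at ωB97M-V/def2-TZVP//B3LYP-D3(BJ)/def2-SVP in the gas phase. The low modes after Grimme at that standard state give a barrier of 37.6 kcal/mol in free energy (low modes after Grimme, 1 M) above the separated molecules at ωB97M-V/def2-TZVP//B3LYP-D3(BJ)/def2-SVP in the gas phase. At B3LYP-D3(BJ)/def2-SVP in the gas phase, free energy (harmonic, 1 M) in place of electronic energy raises the barrier, counted from the separated molecules, by 13.7 kcal/mol.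

The geometries can also stay as they are while the level of the energy changes. On the geometries optimised at B3LYP-D3(BJ)/def2-SVP, the saddle point's and those of the minima on both sides, the barrier in electronic energy above the separated molecules in the gas phase comes to 22.2 kcal/mol at B3LYP-D3(BJ)/def2-SVP, 27.9 kcal/mol at B3LYP/6-31G(d), 21.2 kcal/mol at B3LYP-D3(BJ)/6-31G(d) and 23.5 kcal/mol at ωB97M-V/def2-TZVP. In electronic energy in the gas phase, the change from B3LYP-D3(BJ)/def2-SVP to B3LYP/6-31G(d)//B3LYP-D3(BJ)/def2-SVP raises the barrier, counted from the separated molecules, by 5.7 kcal/mol.

There remains the place where the step leads. The path ends with a reaction energy of 9.9 kcal/mol in electronic energy between the minima at the two ends of the path at ωB97M-V/def2-TZVP//B3LYP-D3(BJ)/def2-SVP in the gas phase. The same minima also carry a reaction energy of 17.9 kcal/mol in electronic energy between the minima at the two ends of the path at B3LYP-D3(BJ)/def2-SVP in the gas phase. The two sides show a reaction energy of 4.1 kcal/mol in electronic energy between the separate, relaxed molecules of the two sides at ωB97M-V/def2-TZVP//B3LYP-D3(BJ)/def2-SVP in the gas phase. The blind forecast of -6.0 kcal/mol for the reaction energy in electronic energy between the separate, relaxed molecules of the two sides at ωB97M-V/def2-TZVP//B3LYP-D3(BJ)/def2-SVP in the gas phase was 10.1 kcal/mol too low.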